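`[CH:9]#[N+:2][CH2-:6].CC[C:3](C(=O)OC)=[CH2:5]`

Two bonds have to be made, C9-C3 and C6-C5, and no bond marked on the drawn structures has to be broken outright. The three-atom partner is `[CH:9]#[N+:2][CH2-:6]`, in which C9 and C6 stand at the two ends and the positively charged N2 lies between them, while C6 carries the formal negative charge. The other partner is `CC[C:3](C(=O)OC)=[CH2:5]`. Its alkene carbon C3 bears an ethyl group and a methyl ester group, and C5 is an unsubstituted methylene end. Joining C9 to C3 and C6 to C5 gives `CC[C@@:3]1(C(=O)OC)[CH:9]=[N:2][CH2:6][CH2:5]1`. The product holds a five-membered ring made of four carbon atoms and one nitrogen atom. In the drawn product C3-C5 drops to a single bond, and C3 has become a quaternary stereocentre. The triple bond between C9 and N2 is drawn as a double bond in the ring.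

Several questions stay open once the structures have been read. Where on the path does the highest point lie? How long are the two new bonds there, and what bond order does each have? How high is the barrier? Does the path pass through one stage or through several?

Two conventions are needed for what comes next. For the bonds, by bond order is meant the Wiberg bond order in the IAO basis. For the energies, unless something else is named, an energy here is an electronic energy at B3LYP-D3(BJ)/def2-SVP in the gas phase, and a barrier is counted from the complex of the two partners.

The path is followed from the reactant end, and the two distances between the partners are the thing to watch. At the saddle point the ester carbonyl group is s-cis to the reacting C3-C5 double bond, and the transition state lies at 33% of the stretch of the path in which the bonds change. In the calculation, at 33% of the stretch of the path in which the bonds change the electronic energy at B3LYP-D3(BJ)/def2-SVP in the gas phase is 6.8 kcal/mol above the complex of the two partners, with C9-C3 at 2.51 Å (bond order 0.18), C6-C5 at 2.37 Å (0.28). On the question of position, judged by how far the bond changes have come, the transition state is early. The climb to this point comes out as a 6.8 kcal/mol barrier in electronic energy above the complex of the two partners at B3LYP-D3(BJ)/def2-SVP in the gas phase. A single-point energy on the same geometry yields an 8.1 kcal/mol barrier in electronic energy above the complex of the two partners at ωB97M-V/def2-TZVP//B3LYP-D3(BJ)/def2-SVP in the gas phase.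

Beyond the saddle point the question is how far each new bond has changed at a given place on the path. For the bond at the quaternary centre, C9-C3 is half changed at 59% of the stretch of the path in which the bonds change. For the bond at the methylene end, C6-C5 is half changed at 47% of that stretch. As to the number of stages, the path has a single stage.

What remains is to look at the ring as it closes, on the product side of the path. The lengths and bond orders of the two new bonds are again the quantities to read, and beside them stands the energy relative to the complex. According to the computed path, at 74% of the stretch of the path in which the bonds change the electronic energy at B3LYP-D3(BJ)/def2-SVP in the gas phase is 23.1 kcal/mol below the complex of the two partners, with C9-C3 at 2.07 Å (bond order 0.64), C6-C5 at 1.79 Å (0.87).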